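`C=[C:6]([C:1](C)=O)/[C:5](C)=[CH:8]\N`

Four carbons, C1, C6, C5 and C8, make up the ring of reacting atoms at the saddle point, and every bond that changes runs between them. The starting material is `C=[C:6]([C:1](C)=O)/[C:5](C)=[CH:8]\N`. Its acetyl carbon C1 hangs on C6, C6 is joined to C5, and C5 carries a double bond to C8, the carbon that bears the amino group. The product is `C=[C:6]=[C:5](C)[CH:8](N)[C:1](C)=O`. Reading one drawing against the other, the acetyl group moves across as a whole. C1-C6 breaks. C1-C8 forms. C6-C5 rises to a double bond, so C6 becomes the middle carbon of an allene, and C5-C8 drops to a single bond.

For anyone who plans around such a shift, two things are open. How high is the barrier for passing the acetyl group through so small a ring? And how much does the answer depend on the level chosen for the energy? The saddle point and the minima on both sides were optimised once, and each other level was then applied to those same structures. One convention comes ahead of any energy: the level is B3LYP-D3(BJ)/def2-SVP in the gas phase and the energies are given in electronic energy, unless something else is named; a barrier is counted from the minimum at the reactant end of the path.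

The shifts come ahead of the barriers. With the dispersion term taken by itself, at B3LYP-D3(BJ)/def2-SVP, in electronic energy, the D3(BJ) dispersion term moves the barrier, counted from the minimum at the reactant end of the path, by 1.0 kcal/mol, which counts as about the same. Going on to another level with another basis set, set against B3LYP-D3(BJ)/def2-SVP, M06-2X/def2-TZVP//B3LYP-D3(BJ)/def2-SVP raises the barrier, counted from the minimum at the reactant end of the path, by 2.4 kcal/mol, both in electronic energy in the gas phase. For the remaining level, set against B3LYP-D3(BJ)/def2-SVP, ωB97M-V/def2-TZVP//B3LYP-D3(BJ)/def2-SVP raises the barrier, counted from the minimum at the reactant end of the path, by 4.2 kcal/mol, both in electronic energy in the gas phase.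

What is the height itself at each of these levels? In the calculation, the barrier in electronic energy above the minimum at the reactant end of the path in the gas phase, always with the saddle point and the minima on both sides as optimised at B3LYP-D3(BJ)/def2-SVP, comes to 74.1 kcal/mol at B3LYP-D3(BJ)/def2-SVP, 75.1 kcal/mol at B3LYP/def2-SVP, 76.4 kcal/mol at M06-2X/def2-TZVP and 78.3 kcal/mol at ωB97M-V/def2-TZVP.

What remains is the price of the product itself, the allene with the amino ketone beside it. The geometry's own level gives a reaction energy in electronic energy between the minima at the two ends of the path at B3LYP-D3(BJ)/def2-SVP in the gas phase that comes to 17.3 kcal/mol. Leaving out the dispersion term gives a reaction energy in electronic energy between the minima at the two ends of the path at B3LYP/def2-SVP//B3LYP-D3(BJ)/def2-SVP in the gas phase that comes to 17.0 kcal/mol. Next stands a reaction energy in electronic energy between the minima at the two ends of the path at M06-2X/def2-TZVP//B3LYP-D3(BJ)/def2-SVP in the gas phase that comes to 15.0 kcal/mol. The series closes with a reaction energy in electronic energy between the minima at the two ends of the path at ωB97M-V/def2-TZVP//B3LYP-D3(BJ)/def2-SVP in the gas phase that comes to 15.1 kcal/mol.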